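The bonds come straight from the drawing, `CC(C)Oc1ccc[c:8]([C:2](=O)[N:6]=[N+:3]=[N-:9])c1>>CC(C)Oc1ccc[c:8]([N:6]=[C:2]=O)c1.[N:3]#[N:9]`: C8-N6 forms, C8-C2 breaks, N6-N3 breaks. The step drawn here, read from left to right, is a Curtius rearrangement. Let me read the atoms. C8 is a carbon of the six-membered ring. One ring carbon lies between C8 and the carbon that holds the isopropoxy oxygen. That group stays as drawn on both sides, and I leave it alone. C8 holds C2, and C2 carries a double-bonded oxygen and N6. N6 starts a chain of three nitrogens: N6, N3, N9. N3 has the formal plus charge, N9 the formal minus. So the ring carbon C8 moves its bond from C2 to N6. C2-N6 rises to a double bond. N3 and N9 leave as a nitrogen molecule, and their bond is drawn triple there. One molecule goes in and two come out.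

Now I want the height of the pass. One saddle point can carry several numbers, and each is correct for what it counts. From which point do I count? With which level? I settle the convention now: unless something else is named, an energy here is an electronic energy at ωB97M-V/def2-TZVP on geometries from B3LYP-D3(BJ)/def2-SVP in the gas phase, and a barrier is counted from the reactant at its lowest located minimum. On that footing the step has a barrier of 31.8 kcal/mol in electronic energy above the reactant at its lowest located minimum at ωB97M-V/def2-TZVP//B3LYP-D3(BJ)/def2-SVP in the gas phase.

Next I take the starting point. I hold two candidates: the reactant at its lowest located minimum, which I just used, and the minimum that the path itself reaches at its reactant end. I treat the second as a zero of its own. The calculation has a barrier of 31.7 kcal/mol in electronic energy above the minimum at the reactant end of the path at ωB97M-V/def2-TZVP//B3LYP-D3(BJ)/def2-SVP in the gas phase.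

Now the level. I keep the structures and change the energy method. What does each method give for the same saddle point? I line them up in one go. On the geometries optimised at B3LYP-D3(BJ)/def2-SVP, the saddle point's and those of the minima on both sides, the barrier in electronic energy above the reactant at its lowest located minimum in the gas phase comes to 41.0 kcal/mol at B3LYP-D3(BJ)/def2-SVP, 37.7 kcal/mol at M06-2X/6-31G(d), 36.1 kcal/mol at M06-2X/def2-TZVP, 35.8 kcal/mol at ωB97X-D/6-311+G(d,p) and 31.8 kcal/mol at ωB97M-V/def2-TZVP. Then I take each shift on its own, one at a time. Set against B3LYP-D3(BJ)/def2-SVP, M06-2X/6-31G(d)//B3LYP-D3(BJ)/def2-SVP lowers the barrier, counted from the reactant at its lowest located minimum, by 3.3 kcal/mol, both in electronic energy in the gas phase. I move to the next entry. Set against B3LYP-D3(BJ)/def2-SVP, M06-2X/def2-TZVP//B3LYP-D3(BJ)/def2-SVP lowers the barrier, counted from the reactant at its lowest located minimum, by 4.9 kcal/mol, both in electronic energy in the gas phase. One more entry remains. Set against B3LYP-D3(BJ)/def2-SVP, ωB97X-D/6-311+G(d,p)//B3LYP-D3(BJ)/def2-SVP lowers the barrier, counted from the reactant at its lowest located minimum, by 5.2 kcal/mol, both in electronic energy in the gas phase.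

Where does the step lead? The path ends in `CC(C)Oc1cccc(N=C=O)c1` and `N#N`. I note a -46.0 kcal/mol reaction energy in electronic energy between the minima at the two ends of the path at B3LYP-D3(BJ)/def2-SVP in the gas phase. I also note a -54.2 kcal/mol reaction energy in electronic energy between the minima at the two ends of the path at ωB97M-V/def2-TZVP//B3LYP-D3(BJ)/def2-SVP in the gas phase.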